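Student: If I quote a barrier for this double hydrogen shift, how far does the number depend on the level named beside it?

Tutor: Let us begin with the molecule itself, `[H]/N=C/[CH:1](/[N:9]=[N:7]/[H])[OH:6]`. C1 is a saturated carbon that carries four different things: the hydrogen H1, the hydroxyl group made of O6 and H6, the diazene unit attached through N9, and an imine carbon that takes no part in the change. N9 is doubly bonded to N7, and N7 bears a hydrogen of its own. Now look at the product, `[H]/N=C/[C:1]([NH:9][NH2:7])=[O:6]`. The former H1 sits on N9 and the former H6 sits on N7. Reading the two drawings side by side, C1-H1 breaks and N9-H1 forms; O6-H6 breaks and N7-H6 forms. C1-O6 rises to a double bond, while N9-N7 drops to a single bond. The alcohol carbon becomes a carbonyl carbon and the diazene becomes a hydrazide nitrogen pair, all in the same step. At the saddle point the reacting atoms form a ring of six atoms.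

The saddle point and the minima on both sides of it were optimised at B3LYP-D3(BJ)/def2-SVP; every other level is a single point on those geometries. What is open, then? How high is the climb at the geometry's own level? What do the two other levels say of it? And what do they say of the energy of the reaction?

One convention comes before any energy: barriers are counted from the minimum at the reactant end of the path; unless something else is named they are given in electronic energy, in the gas phase, at B3LYP-D3(BJ)/def2-SVP. For the climb itself, with the saddle point and the minima on both sides kept as optimised at B3LYP-D3(BJ)/def2-SVP, the barrier in electronic energy above the minimum at the reactant end of the path in the gas phase comes to 31.7 kcal/mol at B3LYP-D3(BJ)/def2-SVP, 31.5 kcal/mol at B3LYP/def2-SVP and 37.5 kcal/mol at M06-2X/def2-TZVP.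

Now the reaction energies. At the geometry's own level the step has a -30.4 kcal/mol reaction energy in electronic energy between the minima at the two ends of the path at B3LYP-D3(BJ)/def2-SVP in the gas phase. The same functional with the dispersion term left off yields a -30.4 kcal/mol reaction energy in electronic energy between the minima at the two ends of the path at B3LYP/def2-SVP//B3LYP-D3(BJ)/def2-SVP in the gas phase. The third level assigns the step a -26.9 kcal/mol reaction energy in electronic energy between the minima at the two ends of the path at M06-2X/def2-TZVP//B3LYP-D3(BJ)/def2-SVP in the gas phase.

That leaves your question, the shifts against the geometry's own level, taken in the same order. Going from B3LYP-D3(BJ)/def2-SVP to B3LYP/def2-SVP//B3LYP-D3(BJ)/def2-SVP, in electronic energy in the gas phase, moves the barrier, counted from the minimum at the reactant end of the path, by 0.2 kcal/mol, which counts as about the same. Going from B3LYP-D3(BJ)/def2-SVP to M06-2X/def2-TZVP//B3LYP-D3(BJ)/def2-SVP, in electronic energy in the gas phase, raises the barrier, counted from the minimum at the reactant end of the path, by 5.8 kcal/mol.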